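Read the drawing: `c1cc(c([c:3]c1OC[CH:9]=[CH2:4])S(=O)(c1cccc(S(=O)(c2c(O)ccc(O)c2)=O)c1)=O)O>>S(=O)(c1[c:3]2c(OC[CH:9][CH2:4]2)ccc1O)(c1cc(ccc1)S(=O)(=O)c1c(ccc(c1)O)O)=O`. C3 is the ring carbon with the unpaired electron, and it sits between two substituted ring carbons: one carries the sulfonyl group, the other carries the oxygen of the allyl group. That oxygen is tied through a methylene group to C9, and C9 is double-bonded to the terminal methylene carbon C4. A hydroxyl group sits on the ring carbon next to the sulfonyl-bearing one. The change drawn is a closure of a six-membered ring by an aryl radical at an allyl group. One new bond is drawn, C4-C3. C4-C9 turns into a single bond, and in the product C9 carries the unpaired electron, inside the new ring. No bond is drawn as breaking.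

That leaves three questions. How far apart are C3 and C4 in the transition structure? How much has the double bond between C4 and C9 stretched there? How high is the climb, and where does the step come out in energy?

The forming bond shows C4-C3 at 2.32 Å at the transition state, and the finished one shows a C4-C3 distance of 1.52 Å at the product end. The other bond in question appears as C4-C9 measuring 1.32 Å at the path's start, C4-C9 measuring 1.35 Å in the transition state and C4-C9 measuring 1.48 Å at the product end.

Now the energies. For these, the scale is gas-phase electronic energy, from the minimum at the start of the path. Behind both energies and geometries stands a neural network potential named OrbMol v2. The ring closure has a barrier that comes to 4.8 kcal/mol. For the step as a whole, the computation shows a -35.2 kcal/mol reaction energy from the first minimum to the last. The barrier comes from a single starting conformer. The potential approximates ωB97M-V in def2-TZVPD.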